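Two bonds to silicon have to change in `F[Si:2](F)(F)[CH2:9]/[CH:1]=[CH:5]/Cl>>F[Si:2](F)(F)[C@H:5](Cl)[CH:1]=[CH2:9]`: Si2-C9 breaks and Si2-C5 forms, carrying the silicon from one end of a three-carbon chain to the other. The reactant is an open chain of the carbons C9, C1 and C5. Silicon bears three fluorines and is joined to the methylene carbon C9. C9 is bonded to C1, which carries one hydrogen and a double bond to C5. C5 carries one hydrogen and a chlorine, and the chlorine stands on the atom that receives the silicon. In the same step C1-C5 drops to a single bond and C9-C1 rises to a double bond. In the product, C5 is a stereocentre bearing silicon, chlorine, hydrogen and C1, and C9 is the terminal methylene end of a new vinyl group.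

A card (the numbers of one class's reactions, counted together) of this reaction's class rests on 34 reactions that we have computed ourselves; each is, as drawn, a 1,3-silyl shift of an allylsilane; these reactions all start from an allylsilane with an (E) group at position 3 and three fluorines on silicon. All energies here are electronic, at ωB97M-V/def2-TZVP//B3LYP-D3(BJ)/def2-SVP in the gas phase, and a barrier is measured from the minimum at the reactant end of the path. Half of the card's barriers lie under 47.0 kcal/mol, half over it; the middle eight tenths reach from 44.6 kcal/mol to 50.2 kcal/mol. As an estimate for a member left out, the median of the others has a mean absolute error of 1.5 kcal/mol; for 71% of the members it lies within two kcal/mol. The card's estimate for this reaction, made without it, comes to 47.0 kcal/mol. 50.3 kcal/mol is the barrier from this reaction's own calculation. The range of eight in ten of the card's barriers has this one at its upper edge, within 0.1 kcal/mol of that end. The estimate stands 3.3 kcal/mol too low, which is larger than the 1.5 kcal/mol that the card errs by on the mean. At the saddle point, the card has Si2-C5 between 2.14 Å and 2.20 Å in eight of ten reactions and estimates 2.18 Å; calculated: 2.17 Å; the card has Si2-C9 between 2.15 Å and 2.23 Å in eight of ten reactions and estimates 2.21 Å; calculated: 2.19 Å.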